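`C[C:8](/[CH:7]=[CH:4]\N)=[C:1](/C)N`

Start with the drawn chain, which runs C1, C8, C7, C4. In the hydrogen member, `C/[C:1](N)=[C:8](C)\[CH:7]=[CH:4]/N`, C1 carries a methyl group and an amino group, C8 carries a methyl group, C7 carries a hydrogen, and C4 carries a hydrogen and an amino group. The methyl member, `C[C:7](=[CH:4]/N)/[C:8](C)=[C:1](\C)N`, is the same chain with a methyl group on C7 in place of that hydrogen. That is the one change. C7 sits next to C4, one end of the new bond, and takes on no new partner of its own. The ring closes as C1-C4 forms, C1-C8 drops to a single bond, C7-C4 drops to a single bond and C8-C7 rises to a double bond. The products are `C[C:8]1=[CH:7][C@@H:4](N)[C@@:1]1(C)N` and `C[C:7]1=[C:8](C)[C:1](C)(N)[CH:4]1N`, each a four-membered ring with C8-C7 as its double bond.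

The forecaster reasoned that methyl groups on both C7 and C8 would push against each other and twist the reactant. It expected the already twisted transition state to relieve part of that push. It also reasoned that a methyl group on C7 would stabilize the growing C8-C7 double bond, and that some of this stabilization should reach the transition state. The forecaster concluded that the methyl member would have the lower barrier, and it guessed a size for the gap.

Unless something else is named, an energy here is an electronic energy at ωB97M-V/def2-TZVP on geometries from B3LYP-D3(BJ)/def2-SVP in the gas phase, and a barrier is counted from the minimum at the reactant end of the path. As to the order of the two members, the blind forecast that the methyl member would have the lower barrier holds: the barrier in electronic energy above the minimum at the reactant end of the path at ωB97M-V/def2-TZVP//B3LYP-D3(BJ)/def2-SVP in the gas phase for the hydrogen member, 47.7 kcal/mol, is higher than that for the methyl member, 45.7 kcal/mol. The blind forecast of 2.0 kcal/mol for the gap by which the methyl member would lie below the other, both barriers taken in electronic energy above the minimum at the reactant end of the path at ωB97M-V/def2-TZVP//B3LYP-D3(BJ)/def2-SVP in the gas phase, came out exactly right, which counts as a hit. In the calculation, the barrier in electronic energy above the minimum at the reactant end of the path at ωB97M-V/def2-TZVP//B3LYP-D3(BJ)/def2-SVP in the gas phase of the methyl member lies 2.0 kcal/mol below that of the hydrogen member.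

Now to the transition states. In both members the reacting atoms C1, C8, C7 and C4 form a ring of four atoms there. The bond to ask about is C1-C4, the new bond, with the changed position on C7 right beside C4. By bond order is meant the Wiberg bond order in the IAO basis, by charge the IAO charge, at B3LYP-D3(BJ)/def2-SVP. The two members are about the same in the share of its change in bond order that C1-C4 has made, the charge on C1 and the charge on C4, all at the transition state. Along the path, the transition state is central in both members.

The far end of each path comes next, where the ring stands closed. Here the reaction energy in electronic energy between the minima at the two ends of the path at ωB97M-V/def2-TZVP//B3LYP-D3(BJ)/def2-SVP in the gas phase for the methyl member, 8.2 kcal/mol, is lower than that for the hydrogen member, 11.7 kcal/mol.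

Last, the same two barriers can be read from the energies of the geometry calculations themselves. The hydrogen member has a 46.1 kcal/mol barrier in electronic energy above the minimum at the reactant end of the path at B3LYP-D3(BJ)/def2-SVP in the gas phase for the hydrogen member. The methyl member has a 43.2 kcal/mol barrier in electronic energy above the minimum at the reactant end of the path at B3LYP-D3(BJ)/def2-SVP in the gas phase for the methyl member.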